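Begin with the frontier orbitals of the two molecules in the drawn reaction: `COC[C:3][N:4](C)C.CC[SiH3:7]>>CC[SiH2:7][C@@H:3](COC)[N:4](C)C`. Partner A is `COC[C:3][N:4](C)C`, which bears C3 and N4, and partner B is `CC[SiH3:7]`, which bears H7 and Si7. Here the level is ωB97X-D/def2-TZVP//B3LYP-D3(BJ)/def2-SVP in the gas phase, energies are told in electronic energy and a barrier is measured from the separated molecules, save where something else is named. The calculation finds the HOMO of partner A at -5.0 eV at B3LYP-D3(BJ)/def2-SVP and the LUMO of partner A at 0.2 eV at B3LYP-D3(BJ)/def2-SVP. Next to them stand the HOMO of partner B at -8.3 eV at B3LYP-D3(BJ)/def2-SVP and the LUMO of partner B at 1.0 eV at B3LYP-D3(BJ)/def2-SVP. Which pairing of a filled and an empty orbital lies closer? The gap from the HOMO of partner A to the LUMO of partner B at B3LYP-D3(BJ)/def2-SVP, 5.9 eV, is smaller than the gap from the HOMO of partner B to the LUMO of partner A at B3LYP-D3(BJ)/def2-SVP, 8.5 eV. Does charge actually travel along that pairing? That question has to wait for the saddle point.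

Now the structures. C3 carries two groups, the dimethylamino nitrogen N4 and the methoxymethyl arm, and no hydrogen. Si7 carries an ethyl group and three hydrogens, H7 among them. The step drawn here, read from left to right, is an insertion of a singlet carbene into the Si-H bond of a hydrosilane. Two bonds must form, C3-Si7 and C3-H7, and one must break, Si7-H7. Do these changes run through a single stage, or does something stand between the two ends? Along the path the bonds change in one stage.

What has to be known next is the geometry at the top of the path. The optimised saddle point, with a single imaginary frequency of 267i cm-1, has 2.13 Å for C3-Si7 and 1.88 Å for C3-H7 and 1.58 Å for Si7-H7 at the transition state. For scale, the path starts from an Si7-H7 distance of 1.49 Å at the reactant end of the path and ends with a C3-Si7 distance of 1.91 Å at the product end of the path and a C3-H7 distance of 1.10 Å. Lengths alone leave open how far each bond has come. The bond orders are of Wiberg's kind, in the IAO basis and the charges are IAO charges, at B3LYP-D3(BJ)/def2-SVP. C3-Si7 stands at 55% of its change in bond order at the transition state, C3-H7 stands at 23% of its change in bond order and Si7-H7 stands at 31% of its change in bond order. The three forming and breaking bonds have made 36% of their change in bond order on average, and this is an early transition state.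

Which of the two new bonds to C3 has come further? Along the path C3-H7 lags behind C3-Si7, and the bond order of C3-Si7 at the transition state, 0.51, is larger than that of C3-H7, 0.21. Which motion carries the molecules across the saddle point? Of the stretching of the three forming and breaking bonds in the imaginary mode, C3-H7 makes up 73%. And the bond from C3 to N4, drawn single on both sides? The saddle point has a bond order of 1.49 for C3-N4 at the transition state.

Back to the open question on charge. Partner A has given up 0.09 e of charge at the transition state, and partner B has taken up 0.09 e of charge at the transition state. What does it cost to bend each molecule into shape? The electronic distortion energy of partner B at B3LYP-D3(BJ)/def2-SVP in the gas phase, 15.2 kcal/mol, is larger than that of partner A, 6.2 kcal/mol.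

How high is the climb, then? The calculation arrives at a barrier of 5.1 kcal/mol above the separated molecules, in electronic energy at ωB97X-D/def2-TZVP//B3LYP-D3(BJ)/def2-SVP in the gas phase. And where does the step end? It closes with a -54.9 kcal/mol reaction energy between the separate, relaxed molecules of the two sides, in electronic energy at ωB97X-D/def2-TZVP//B3LYP-D3(BJ)/def2-SVP in the gas phase.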